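`COC(=O)[C@@H:8]([CH3:9])[O:7][C:5](C(F)(F)F)=[O:6]`

Let us start with what stands on the board. C8 carries the methoxycarbonyl group, one hydrogen and the oxygen O7. Its neighbour C9 is a methyl carbon, with H9 among its hydrogens. O7 leads on to C5, which bears the trifluoromethyl group and the carbonyl oxygen O6. We write the whole step out: `COC(=O)[C@@H:8]([CH3:9])[O:7][C:5](C(F)(F)F)=[O:6]>>COC(=O)[CH:8]=[CH2:9].FC(F)(F)[C:5](=[O:7])[OH:6]`. As drawn, from left to right, this step is an ester pyrolysis (syn elimination of an acid from a carboxylic or carbonic ester). Reading the two sides, we see that H9-C9 breaks and H9-O6 forms. C8-O7 breaks in the same step. C9-C8 rises to a double bond, O7-C5 rises to a double bond, and C5-O6 drops to a single bond. At the transition state the reacting atoms form a ring of six atoms.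

What might we look for here? The forecaster reasoned that the trifluoromethyl group should make the acyloxy fragment a better leaving group than a plain acetate. The forecaster thought that this effect should lower the barrier on balance. The methoxycarbonyl group on C8 was expected to raise the barrier somewhat, since it would draw electron density from a carbon taking on positive character. The forecaster concluded that the barrier should lie somewhat below that of a plain acetate. The forecaster reasoned that the conjugated alkene and the strong acid would be stabilised products. It argued that exchanging a carbon-oxygen and a carbon-hydrogen bond for a carbon-carbon pi bond and an oxygen-hydrogen bond would still leave the electronic energy uphill.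

Now we need numbers. Energies are given in electronic energy at ωB97M-V/def2-TZVP//B3LYP-D3(BJ)/def2-SVP in the gas phase, unless something else is named, and a barrier is counted from the reactant at its lowest located minimum. The climb to the saddle point comes out as a barrier of 51.1 kcal/mol in electronic energy above the reactant at its lowest located minimum at ωB97M-V/def2-TZVP//B3LYP-D3(BJ)/def2-SVP in the gas phase. The blind forecast of 44.0 kcal/mol for the barrier in electronic energy above the reactant at its lowest located minimum at ωB97M-V/def2-TZVP//B3LYP-D3(BJ)/def2-SVP in the gas phase was 7.1 kcal/mol too low.

Let us walk along the kinds of energy for this same saddle point. The first stop is a barrier of 47.0 kcal/mol in electronic energy with zero-point energy above the reactant at its lowest located minimum at ωB97M-V/def2-TZVP//B3LYP-D3(BJ)/def2-SVP in the gas phase. The enthalpy of activation is the enthalpy of the saddle point minus that of the reactant, with zero-point and thermal energy included. On the board it stands as a barrier of 46.6 kcal/mol in enthalpy above the reactant at its lowest located minimum at ωB97M-V/def2-TZVP//B3LYP-D3(BJ)/def2-SVP in the gas phase. Next we write a barrier of 48.1 kcal/mol in free energy (harmonic, 1 atm) above the reactant at its lowest located minimum at ωB97M-V/def2-TZVP//B3LYP-D3(BJ)/def2-SVP in the gas phase. Turning to the low modes, we have a barrier of 47.7 kcal/mol in free energy (low modes after Grimme, 1 atm) above the reactant at its lowest located minimum at ωB97M-V/def2-TZVP//B3LYP-D3(BJ)/def2-SVP in the gas phase. For the other standard state we note a barrier of 47.7 kcal/mol in free energy (low modes after Grimme, 1 M) above the reactant at its lowest located minimum at ωB97M-V/def2-TZVP//B3LYP-D3(BJ)/def2-SVP in the gas phase.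

Now to where the step leads. The path has a reaction energy of 9.7 kcal/mol in electronic energy between the minima at the two ends of the path at B3LYP-D3(BJ)/def2-SVP in the gas phase. It also has a reaction energy of 10.2 kcal/mol in electronic energy between the minima at the two ends of the path at ωB97M-V/def2-TZVP//B3LYP-D3(BJ)/def2-SVP in the gas phase. The step shows a reaction energy of 18.3 kcal/mol in electronic energy between the separate, relaxed molecules of the two sides at ωB97M-V/def2-TZVP//B3LYP-D3(BJ)/def2-SVP in the gas phase. The blind forecast of 12.0 kcal/mol for the reaction energy in electronic energy between the separate, relaxed molecules of the two sides at ωB97M-V/def2-TZVP//B3LYP-D3(BJ)/def2-SVP in the gas phase was 6.3 kcal/mol too low.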